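In `C[CH:4]=O.C[C@H:7]1O[CH2:3]1>>C[C:4](=O)[C@@H:7](C)O[CH3:3]`, C3-H4 forms, C7-C4 forms, C4-H4 breaks and C7-C3 breaks. This step is classed by the bonds that change in it: a carbon-carbon bond forms, a carbon-hydrogen bond forms, a carbon-carbon bond breaks and a carbon-hydrogen bond breaks; the other members are steps that start from two molecules, taken from a public data set and computed anew, that share this pattern. The sorting looks at the changing bonds and at which of them share an atom, at nothing beyond in the molecules; the members hold up to 10 non-hydrogen atoms.

What are the two molecules? The first is acetaldehyde, whose carbonyl carbon C4 bears a methyl group, the carbonyl oxygen and H4. The second is propylene oxide, an epoxide: a ring of three atoms, C7, C3 and one oxygen. C7 bears a methyl group and one hydrogen and is a stereocentre, and C3 is the ring's methylene end.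

Where does each atom go? H4 passes from the carbonyl carbon C4 to the methylene end C3. The epoxide opens between its two carbons, and the two molecules join at C4 and C7.

What shape do the reacting atoms take at the saddle point? There they form a ring of four atoms.

What is new in the product? The product `[CH3:3]O[C@H:7](C)[C:4](C)=O` is a methoxy ketone with no ring. C4 is its ketone carbon, now bound to C7, and C7 bears the methoxy oxygen; C3, now holding the former H4, is the methyl end of the methoxy group.

The geometries come from B3LYP-D3(BJ)/def2-SVP; the barriers, electronic energies in the gas phase, count from the separated molecules. Between B3LYP-D3(BJ)/def2-SVP and ωB97M-V/def2-TZVP this step's barrier moves by +8.1 kcal/mol: from 78.3 kcal/mol to 86.4 kcal/mol. The 86 steps of its class computed alike show +5.7 kcal/mol in the median for that change, eight of ten between +4.0 kcal/mol and +8.3 kcal/mol: this step lies inside that span. The barrier at ωB97M-V/def2-TZVP of a next step computed alike is estimated by its barrier at B3LYP-D3(BJ)/def2-SVP with the class's median added, give or take 2.6 kcal/mol: it held in eight of ten or more of these steps. With nothing added this step's barriers at B3LYP-D3(BJ)/def2-SVP and at ωB97M-V/def2-TZVP lie 8.1 kcal/mol apart; with the median added the sum reads 84.0 kcal/mol and misses by 2.4 kcal/mol: within the allowance. This step is itself among the 86 steps counted.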